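To the forecaster, the first thing to strike the eye was a dipole bearing no stabilizing groups.

The reaction as drawn is `[CH2:2]=[NH+:4][CH2-:5].FC(F)[C:7]1=[CH:3]CCCC1>>FC(F)[C@@:7]12CCCC[C@@H:3]1[CH2:5][NH:4][CH2:2]2`. As drawn, from left to right, this step is a 1,3-dipolar cycloaddition of an azomethine ylide to an alkene. The ring that holds the reacting double bond sits under the dipole's middle atom, and the group on that ring's reacting carbon points away from that atom. Partner A is `[CH2:2]=[NH+:4][CH2-:5]`, which bears C2, N4 and C5, and partner B is `FC(F)[C:7]1=[CH:3]CCCC1`, which bears C3 and C7.

What can be read off the drawing? N4 stands between C2 and C5, with a formal plus charge on N4 and a formal minus charge on C5. C7 carries the difluoromethyl group, C3 carries one hydrogen, and both lie in a six-membered ring. Two bonds form, C2-C7 and C5-C3, and they close a five-membered ring on the six-membered one. C2-N4 drops to a single bond, and so does C7-C3.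

How high should the barrier be? The forecaster reasoned that such a dipole should react readily even with an unactivated alkene. It reasoned that C7 would cost energy as a dipole end approached, since C7 would become quaternary. The forecaster expected the difluoromethyl group to help a little by induction. The forecaster judged that these effects would partly offset each other in the barrier.

What should the new contacts look like? The forecaster reasoned that the difluoromethyl group would polarize the double bond and make C3 the more electrophilic end. It expected a shorter C5-C3 contact and a longer C2-C7 contact at the transition state.

And where should the transition state sit? The forecaster reasoned that the step should release much energy, since a dipole and a pi bond would give way to two new single bonds in a neutral ring. It expected an early transition state with the partners still well separated.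

The calculation now takes over. Here the level is ωB97M-V/def2-TZVP//B3LYP-D3(BJ)/def2-SVP in the gas phase, energies are told in free energy (low modes after Grimme, 1 M) and a barrier is measured from the complex of the two partners, save where something else is named.

How high is the climb? The calculation gives a barrier of 10.8 kcal/mol above the complex of the two partners, in free energy (low modes after Grimme, 1 M) at ωB97M-V/def2-TZVP//B3LYP-D3(BJ)/def2-SVP in the gas phase. The blind forecast of 14.0 kcal/mol for the barrier in free energy (low modes after Grimme, 1 M) above the complex of the two partners at ωB97M-V/def2-TZVP//B3LYP-D3(BJ)/def2-SVP in the gas phase was 3.2 kcal/mol too high.

Where does the path end? Beyond the saddle point lies the product, with a reaction energy that comes to -58.7 kcal/mol between the minima at the two ends of the path, in free energy (low modes after Grimme, 1 M) at ωB97M-V/def2-TZVP//B3LYP-D3(BJ)/def2-SVP in the gas phase.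

What does each partner pay at the saddle point? The electronic distortion energy of partner B at B3LYP-D3(BJ)/def2-SVP in the gas phase, 8.1 kcal/mol, is larger than that of partner A, 7.0 kcal/mol. Facing those costs stands an electronic interaction energy of -15.1 kcal/mol between the two distorted partners at the transition state at B3LYP-D3(BJ)/def2-SVP in the gas phase.

How long are the new contacts? The optimised structure has a C2-C7 distance of 2.48 Å at the transition state; the forecast of 2.45 Å for C2-C7 was 0.03 Å too short, which counts as a hit. The other new contact comes out with a C5-C3 distance of 2.44 Å. The forecast of 2.20 Å for C5-C3 was 0.24 Å too short. The finished ring has a C2-C7 distance of 1.54 Å at the product end of the path and a C5-C3 distance of 1.54 Å.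

How far have the bonds come? Bond orders are Wiberg bond orders in the IAO basis and charges are IAO charges, at B3LYP-D3(BJ)/def2-SVP. The saddle point shows a bond order of 0.24 for C2-C7 at the transition state and a bond order of 0.28 for C5-C3. Inside the partners stand a bond order of 1.35 for C2-N4, a bond order of 1.58 for C7-C3 and a bond order of 1.33 for N4-C5. C2-C7 stands at 24% of its change in bond order, and C5-C3 stands at 27% of its change in bond order. On average the two forming bonds stand at 26% of their change in bond order. At the transition state, C5-C3 and C2-C7 are about equally far along.

What remains is the look of the path. The path runs in one stage. The blind forecast that the transition state would be early holds: the transition state is early.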